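`O=C1CC[N+:6](=[CH2:2])[N-:1]1.C1CC1[CH:4]=[CH2:5]`

Two bonds have to be made here, C2-C5 and N1-C4, and the reaction as drawn is `O=C1CC[N+:6](=[CH2:2])[N-:1]1.C1CC1[CH:4]=[CH2:5]>>O=C1CC[N:6]2[CH2:2][CH2:5][C@H:4](C3CC3)[N:1]12`. No bond is drawn as broken outright. C2-N6 drops to a single bond. C5-C4 drops to a single bond. As drawn, from left to right, this step is a 1,3-dipolar cycloaddition of an azomethine imine to an alkene.

Now I read the atoms. The left partner is a five-membered ring holding a carbonyl group, two methylene groups and two nitrogens. N6 carries the positive charge and the double bond to C2, a methylene end outside the ring. N1 carries the negative charge and is bonded to the carbonyl carbon. N1 and N6 are bonded to each other, and that bond stays. So the chain runs C2, N6, N1, with N6 in the middle. The right partner is a terminal alkene. C4 bears the cyclopropyl group. C5 is the bare methylene end. So C2 pairs with C5, and N1 pairs with C4. I commit to that pairing. The product is drawn with two five-membered rings that share the nitrogen-nitrogen bond. The cyclopropyl group stays on C4, a stereocentre as drawn. Those two new bonds are what I track from here on.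

Now the path. Unless something else is named, an energy here is an electronic energy at B3LYP-D3(BJ)/def2-SVP in the gas phase and a barrier is counted from the complex of the two partners. Bond orders are Wiberg bond orders in the IAO basis.

Looking at C2-C5 and N1-C4, I find that the point at 25% of the stretch of the path in which the bonds change has an electronic energy at B3LYP-D3(BJ)/def2-SVP in the gas phase of 8.6 kcal/mol above the complex of the two partners, with 2.39 Å for C2-C5 (bond order 0.19), 2.52 Å for N1-C4 (0.11).

How high is the top of the climb? Computed, it comes out as an 11.0 kcal/mol barrier at B3LYP-D3(BJ)/def2-SVP in the gas phase, in electronic energy, above the complex of the two partners. Beside it stands a 15.0 kcal/mol barrier at ωB97M-V/def2-TZVP//B3LYP-D3(BJ)/def2-SVP in the gas phase, in electronic energy, above the complex of the two partners.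

Where does the transition state lie? 40% of the stretch of the path in which the bonds change lies before the transition state.

How far have the two forming bonds come there? At the transition state the two forming bonds stand, on average, at 33% of their change in bond order; under 40% counts as early and over 60% as late, so it is early; the per cent of the stretch measures something else, the place on the way.

I note the shape of the profile. The path runs in one stage.

Then I look at C2-C5 and N1-C4 again, and I find that the point at 97% of the stretch of the path in which the bonds change has an electronic energy at B3LYP-D3(BJ)/def2-SVP in the gas phase of 20.8 kcal/mol below the complex of the two partners, with 1.55 Å for C2-C5 (bond order 0.98), 1.64 Å for N1-C4 (0.85). At 97% of that stretch the path is not yet at its end: the energy there lies 13.0 kcal/mol above the minimum at the product end of the path. The step has a -33.8 kcal/mol reaction energy at B3LYP-D3(BJ)/def2-SVP in the gas phase, in electronic energy, between the minima at the two ends of the path.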